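Question: how high is the barrier for the shift that turns `[H]/N=[C:2]([N:8]=[C:4]=O)\[C:3](C)=N\[H]` into `[H]/N=[C:3](\C)[C:4](=O)[N:8]=[C:2]=N`, and what does its transition state look like?

The forecaster could see the two drawn structures, the bonds that change, the level and the medium; it could see no number of the calculation. The structures themselves say this. In the reactant C3 carries a methyl group and an imine nitrogen and is bonded to C2. C2 carries its own imine nitrogen and is bonded to N8, the nitrogen of the isocyanate group, whose carbon is C4. In the product C3 is bonded to C4, and C2 has become the middle carbon of a cumulated unit that begins at N8. C3-C4 forms and C2-C3 breaks, so the group on C3 moves from one neighbour of N8 to the other. The reacting atoms C2, N8, C4 and C3 form a ring of four atoms at the transition state.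

The forecaster reasoned that a migrating carbon bonded partly to two centres at once should be costly. It thought that the isocyanate carbon would be an easy target, and that the lone pair of the imine nitrogen on C2 would help the new cumulated unit. The forecaster concluded that the barrier should lie below that of a pure hydrocarbon shift of the same kind. The forecaster judged the step to be roughly balanced in energy and pictured C3 bridging evenly, so it expected a central transition state. It expected both partial bonds to be stretched to about the same degree, and it guessed that the forming one would be the longer of the two.

Now the geometry of the saddle point. The optimised structure has a single imaginary frequency of 892i cm-1, and the path has a single stage. For the forming bond the calculation finds a C3-C4 distance of 1.90 Å at the transition state; the forecast of 2.05 Å for C3-C4 came out 0.15 Å too long, which counts as a hit. The breaking bond starts from a C2-C3 distance of 1.53 Å at the reactant end of the path and shows a C2-C3 distance of 1.95 Å at the transition state. The forecast of 1.95 Å for C2-C3 came out exactly right, which counts as a hit.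

How far have the bonds come? A word on definitions: the bond orders are of Wiberg's kind, in the IAO basis and the charges are IAO charges, at B3LYP-D3(BJ)/def2-SVP. The ring at the saddle point holds a C3-C4 bond order of 0.43 at the transition state and a C2-C3 bond order of 0.40. By this count the two forming and breaking bonds have made 52% of their change in bond order on average. On the position along the path, the blind forecast that the transition state would be central holds: the transition state is central.

The energy remains, and its convention is stated once: unless something else is named, an energy here is an electronic energy at M06-2X/def2-TZVP on geometries from B3LYP-D3(BJ)/def2-SVP in the gas phase, and a barrier is counted from the minimum at the reactant end of the path. The two ends of the path are separated by a reaction energy of 6.3 kcal/mol in electronic energy between the minima at the two ends of the path at M06-2X/def2-TZVP//B3LYP-D3(BJ)/def2-SVP in the gas phase. At this level the step is more uphill than the rough balance that the forecaster expected. For the climb itself, on the geometries optimised at B3LYP-D3(BJ)/def2-SVP, the saddle point's and those of the minima on both sides, the barrier in electronic energy above the minimum at the reactant end of the path in the gas phase comes to 70.4 kcal/mol at B3LYP-D3(BJ)/def2-SVP, 69.7 kcal/mol at ωB97M-V/def2-TZVP and 71.0 kcal/mol at M06-2X/def2-TZVP. Against that last value, the blind forecast of 33.0 kcal/mol for the barrier in electronic energy above the minimum at the reactant end of the path at M06-2X/def2-TZVP//B3LYP-D3(BJ)/def2-SVP in the gas phase came out 38.0 kcal/mol too low.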